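Two bonds have to be made in `Fc1ccc([N:5]=[N+:7]=[N-:1])cc1.CS[C:8]#[C:6]C>>CS[c:8]1[n:5](-c2ccc(F)cc2)[n:7][n:1][c:6]1C`: N5-C8 and N1-C6. Nothing has to be broken outright, but the C8-C6 triple bond of the alkyne and the N7-N1 bond of the azide each give up bond order on the way to the ring. On one side sits an aryl azide: a para-fluorophenyl ring on N5, then N7 with the formal plus charge, then N1 with the formal minus charge at the open end of the chain. On the other side is an internal alkyne, with a methylthio group on C8 and a methyl group on C6. Neither alkyne carbon bears a hydrogen and the two ends differ, so there are two ways of joining the azide to it. The product as drawn tells which way is taken here: N5, the nitrogen with the aryl ring, bonds to C8, the carbon with the sulfur, and N1, the terminal nitrogen, bonds to C6, the carbon with the methyl group. Five atoms make up the new ring, two carbons and three nitrogens: a triazole. The aryl ring on N5 stands beside the methylthio group on C8, and the methyl group on C6 stands beside N1. N7 ends up between N5 and N1, with no substituent of its own. Every atom of both starting materials ends up in the product, so this is a plain addition with no by-product to deal with. The formal charges of the azide are gone as well: the product is drawn as a neutral ring with no plus or minus on any atom. How high is the barrier of this step?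

Energies are electronic, at B3LYP-D3(BJ)/def2-SVP; the barrier is counted from the complex of the two partners; each number in a solvent rests on single points at the gas-phase geometries and is set against the gas phase; 0.5 kcal/mol or less counts as about the same. The calculation gives this step a barrier of 21.0 kcal/mol in the gas phase. Acetonitrile raises the barrier by 0.9 kcal/mol in the conductor-like model and raises it by 0.2 kcal/mol in SMD: the second counts as about the same as in the gas phase. Toluene raises the barrier by 0.6 kcal/mol in the conductor-like model and lowers it by 0.5 kcal/mol in SMD: the second counts as about the same as in the gas phase. In the conductor-like model the barrier comes out about the same in acetonitrile and in toluene: 0.3 kcal/mol apart. Charges are IAO charges. The labelled atoms are N5, N7 and N1 of the azide and C8 and C6 of the alkyne; N5-C8 and N1-C6 form at them, and N7-N1 and C8-C6 change bond order. At the transition state the labelled atoms bear 0.28 e less charge, signs aside, than at the reactant end of the path. In every 100 steps computed alike whose labelled atoms bear over 0.10 e less charge, signs aside, at the transition state, acetonitrile in the conductor-like model lowers the barrier in 31, raises it in 34 and leaves it about the same in 35: this step belongs to the 34 with the higher barrier; in SMD acetonitrile leaves this step's barrier about the same.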